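Start with what the forecaster could see, and what not. It had the two drawn structures, the bonds that change, the level and the medium. It had no energy, no length and no bond order from the calculation. You are in the same position for the moment, so look at the reactant `N/[N:3]=[C:6](N)\[C:8](O)=[CH:1]/N` yourself.

What do you read off it? A chain of four atoms runs from N3 through C6 and C8 to C1. N3 bears an amino group, C6 another, C8 a hydroxyl group, and C1 a third amino group. In the product `N[N:3]1[C:6](N)=[C:8](O)[CH:1]1N` the chain ends are joined, so a four-membered ring has closed. C1-N3 forms. C8-C1 drops to a single bond, C6-C8 rises to a double bond, and C6-N3 drops to a single bond.

How did the forecast run from there? The forecaster reasoned that building so small a ring would be costly. It reasoned that this cost should already be largely present at the transition state. The forecaster argued that the open chain would enjoy extended conjugation with its amino and hydroxyl groups, and that the closure would give up much of this. The closure was therefore expected to cost energy overall. From that the forecaster inferred a late transition state, and it expected the new bond to be already fairly short there. The same two costs should, in the forecaster's view, place the barrier above that of closures to larger rings.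

Now to the calculation, geometry first. Does the closure pass through any intermediate? You can take it that the path has a single stage. At the saddle point the reacting atoms form a ring of four atoms, and the structure has a single imaginary frequency of 528i cm-1. How wide is the gap between the chain ends? The optimised structure shows C1-N3 measuring 2.29 Å at the transition state, against C1-N3 measuring 1.53 Å at the product end of the path. On this distance, the blind forecast of 2.00 Å for C1-N3 at the transition state came out 0.29 Å too short.

Before you look at how the bonding has moved, one convention: by bond order is meant the Wiberg bond order in the IAO basis, by charge the IAO charge, at B3LYP-D3(BJ)/def2-SVP. The saddle point has a C1-N3 bond order of 0.42 at the transition state, and C1-N3 has covered 44% of the way to its product bond order. Along the chain you find a C8-C1 bond order of 1.17, a C6-C8 bond order of 1.45 and a C6-N3 bond order of 1.19. Where does that place the saddle point on the path? The blind forecast that the transition state would be late does not hold: the transition state is central.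

That leaves the energies, and they need their convention too: what follows is electronic energy at ωB97M-V/def2-TZVP on geometries from B3LYP-D3(BJ)/def2-SVP in the gas phase wherever nothing else is named, with each barrier counted from the minimum at the reactant end of the path. Between the two ends of the path the calculation gives a reaction energy in electronic energy between the minima at the two ends of the path at ωB97M-V/def2-TZVP//B3LYP-D3(BJ)/def2-SVP in the gas phase that comes to 20.7 kcal/mol. How high is the climb? The closure faces a 66.1 kcal/mol barrier in electronic energy above the minimum at the reactant end of the path at ωB97M-V/def2-TZVP//B3LYP-D3(BJ)/def2-SVP in the gas phase. As for that height, the blind forecast of 40.0 kcal/mol for the barrier in electronic energy above the minimum at the reactant end of the path at ωB97M-V/def2-TZVP//B3LYP-D3(BJ)/def2-SVP in the gas phase came out 26.1 kcal/mol too low.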